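`C[C:2](=[O:5])[O:9][C@:8](C)(c1ccccc1)[CH3:1]>>C[C:2]([OH:5])=[O:9].C[C:8](c1ccccc1)=[CH2:1]`

`C[C:2](=[O:5])[O:9][C@:8](C)(c1ccc([N+](=O)[O-])cc1)[CH3:1]>>C[C:2]([OH:5])=[O:9].C[C:8](c1ccc([N+](=O)[O-])cc1)=[CH2:1]`

As drawn, from left to right, either reaction is an ester pyrolysis (syn elimination of an acid from a carboxylic or carbonic ester).

The single change between the two structures is one nitro group on the benzene ring bonded to C8: the phenyl member has a hydrogen on the ring carbon opposite the point of attachment, and the 4-nitrophenyl member has the nitro group there. Each reactant is an acetate ester of a tertiary alcohol. C2 is the carbonyl carbon, double-bonded to O5 and single-bonded to a methyl group and to O9, and O9 is bonded to C8. Besides O9 and the ring, C8 carries a methyl group and the methyl carbon C1, which holds H1. The same bonds change in both reactions: H1-O5 forms, H1-C1 breaks and C8-O9 breaks, while C1-C8 rises to a double bond, O9-C2 rises to a double bond and C2-O5 drops to a single bond. At the transition state, the reacting atoms form a ring of six atoms. The aryl ring stands directly on C8, an atom that loses a bond, and the nitro group lies three ring bonds away from the ring carbon attached to C8. Each reaction gives acetic acid, with the former H1 on O5, and an alkene with a methylene end at C1, in which C8 keeps its methyl group and the aryl ring of its member.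

Both kinds of energy are computed on one set of geometries, optimised at B3LYP-D3(BJ)/def2-SVP, with the harmonic frequencies from there; the numbers compared are barriers at B3LYP-D3(BJ)/def2-SVP in the gas phase; either member's barrier starts from the reactant at its lowest located minimum; gaps of 1.0 kcal/mol or less are left uncalled; the zero-point-corrected energy is the electronic energy plus the zero-point energy of the harmonic vibrations.

In electronic energy the calculation gives 37.9 kcal/mol for the phenyl member and 39.6 kcal/mol for the 4-nitrophenyl member: the two lie 1.7 kcal/mol apart, and the phenyl member has the lower barrier.

In the zero-point-corrected energy the barrier is 33.8 kcal/mol for the phenyl member and 35.5 kcal/mol for the 4-nitrophenyl member; the phenyl member's is the lower by 1.7 kcal/mol.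

The phenyl member's barrier moves by -4.1 kcal/mol from electronic energy to the zero-point-corrected energy, the 4-nitrophenyl member's by -4.1 kcal/mol; the gap, the 4-nitrophenyl member's barrier less the phenyl member's, stays at +1.7 kcal/mol: unchanged to the tenth.

Taking the counted pairs of the class together, 157 pairs of 169 reactions, by size, the median move is 4.6 kcal/mol for a barrier and 0.2 kcal/mol for a gap, and eight gaps of ten move by 0.4 kcal/mol or less; among the 105 pairs with a called gap in electronic energy the order is the same in the zero-point-corrected energy for 102, the other way round for none and too close to call for 3; this pair is one of those counted.

As for a further pair of this class, take the gap in electronic energy as the estimate of the gap in the zero-point-corrected energy, usually to within 0.4 kcal/mol; a single barrier is another matter: its median move, 4.6 kcal/mol, is at least twice the gap's, 0.2 kcal/mol; none of these numbers says how accurate the harmonic treatment is.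

With 0.0 kcal/mol, the move of this pair's gap lies within the allowance of 0.4 kcal/mol; the order of the two holds, with the phenyl member the lower in electronic energy as in the zero-point-corrected energy.

How often such an estimate holds was counted on some computed cases of the class; for further cases it may hold less often.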